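`CS[C:2]([O:3][CH2:5][C:4](C(C)=O)=[CH2:1])=[S:9]`

A: Read the drawing from the reacting atoms outward. C2 carries a methylthio group, a double bond to S9 and a single bond to O3. O3 is joined to the methylene carbon C5, and C5 to C4. C4 bears an acetyl group and the terminal methylene carbon C1. The step as drawn: `CS[C:2]([O:3][CH2:5][C:4](C(C)=O)=[CH2:1])=[S:9]>>CS[C:2](=[O:3])[S:9][CH2:1][C:4](C(C)=O)=[CH2:5]`.

B: What has to change?

A: S9-C1 forms and O3-C5 breaks. C2-O3 rises to a double bond, S9-C2 drops to a single bond, C5-C4 rises to a double bond and C4-C1 drops to a single bond.

A: As drawn, from left to right, this step is a concerted [3,3] rearrangement of an O-allylic thiono compound to the S-allylic thiolo compound.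

B: And the ring?

A: At the transition state the reacting atoms form a ring of six atoms, in the boat form.

B: What would one expect from the structures alone?

A: The forecaster reasoned that a carbon-sulfur double bond would give way to a much stronger carbon-oxygen double bond. That should place the product well below the reactant and the transition state on the early side. A large and soft sulfur should begin to engage C1 with O3-C5 still intact, so S9-C1 should run ahead of O3-C5. The forecaster expected one stage through a single transition state with no intermediate. The forecaster argued that a boat ring would suffer from eclipsing and from a transannular interaction between sulfur and the alkene framework. That should push the barrier up.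

B: Then on to the calculated path.

A: Energies are given in electronic energy at B3LYP-D3(BJ)/def2-SVP in the gas phase, unless something else is named, and a barrier is counted from the minimum at the reactant end of the path. The bond orders are of Wiberg's kind, in the IAO basis.

B: Take S9-C1 and O3-C5 near the start of the stretch. Where do they stand?

A: At 2% of the stretch of the path in which the bonds change the electronic energy at B3LYP-D3(BJ)/def2-SVP in the gas phase is 12.2 kcal/mol above the minimum at the reactant end of the path, with S9-C1 at 2.77 Å (bond order 0.08), O3-C5 at 1.48 Å (0.85).

B: Where does the transition state lie?

A: The transition state lies at 43% of the stretch of the path in which the bonds change. The blind forecast that the transition state would be early does not hold: judged by how far the bond changes have come at the transition state, 45% on average (under 40% early, over 60% late), the transition state is central; the per cent of the stretch says where it lies on the way, which is another measure.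

B: Do the two bonds change together or one after the other?

A: At the transition state, O3-C5 and S9-C1 are about equally far along. On the sequence, the blind forecast that S9-C1 would change before O3-C5 along the path stays open: the calculation does not settle it.

B: And the course of the path as a whole?

A: The forecast that the path would run in one stage holds: the path runs in one stage.

B: How high is the barrier?

A: The calculation gives a barrier in electronic energy above the minimum at the reactant end of the path at ωB97M-V/def2-TZVP//B3LYP-D3(BJ)/def2-SVP in the gas phase that comes to 26.8 kcal/mol. Beside it stands a barrier in electronic energy above the minimum at the reactant end of the path at B3LYP-D3(BJ)/def2-SVP in the gas phase that comes to 22.4 kcal/mol. The blind forecast of 28.0 kcal/mol for the barrier in electronic energy above the minimum at the reactant end of the path at B3LYP-D3(BJ)/def2-SVP in the gas phase came out 5.6 kcal/mol too high.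

B: Where do S9-C1 and O3-C5 stand further on?

A: At 75% of the stretch of the path in which the bonds change the electronic energy at B3LYP-D3(BJ)/def2-SVP in the gas phase is 12.6 kcal/mol above the minimum at the reactant end of the path, with S9-C1 at 2.16 Å (bond order 0.78), O3-C5 at 2.17 Å (0.12). The point at 75% of that stretch is not the path's end: its energy stands 25.4 kcal/mol above the minimum at the product end of the path. The step comes with a reaction energy in electronic energy between the minima at the two ends of the path at B3LYP-D3(BJ)/def2-SVP in the gas phase that comes to -12.8 kcal/mol.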